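`CC(C)[C:7]1=[CH:3][CH2:1][S:5](=O)(=O)[CH2:9][CH:6]=[C:10]1C`

Two methylene groups, C1 and C9, flank the sulfur atom S5 in the reaction `CC(C)[C:7]1=[CH:3][CH2:1][S:5](=O)(=O)[CH2:9][CH:6]=[C:10]1C>>CC(C)/[C:7](=[C:10](\C)[CH:6]=[CH2:9])[CH:3]=[CH2:1].O=[S:5]=O`. S5 carries two oxygen atoms and belongs to a seven-membered ring. C1 is bonded to C3, and C3 is double-bonded to C7, which bears an isopropyl group. On the other side, C9 is bonded to C6, and C6 is double-bonded to C10, which bears a methyl group. A single bond between C7 and C10 closes the ring. Comparing the two sides, C1-S5 and C9-S5 break, and the sulfur atom departs with both its oxygen atoms. C3-C1, C9-C6 and C10-C7 each rise to a double bond, while C7-C3 and C6-C10 each drop to a single bond. As drawn, from left to right, this step is a cheletropic loss of sulfur dioxide from a 2,7-dihydrothiepine 1,1-dioxide to a hexa-1,3,5-triene whose middle double bond is cis along the chain. In the triene that forms, the chain runs cis through the middle double bond, so the two other groups on that bond, one of them a methyl group, stand cis to each other; whether the bond is labelled E or Z depends only on the priority ranks of its groups.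

The saddle point and the minima on both sides were optimised at B3LYP-D3(BJ)/def2-SVP. Two further levels, M06-2X/6-311+G(d,p) and PBE0-D3(BJ)/def2-TZVP, enter as single points on those structures. What does each change of level do to the barrier, how high is that barrier at each level, and what reaction energy comes with each? Barriers are counted from the reactant at its lowest located minimum; unless something else is named they are given in electronic energy, in the gas phase, at B3LYP-D3(BJ)/def2-SVP. The shifts come ahead of the barriers themselves. For the first of the two single-point levels, in electronic energy in the gas phase, the change from B3LYP-D3(BJ)/def2-SVP to M06-2X/6-311+G(d,p)//B3LYP-D3(BJ)/def2-SVP raises the barrier, counted from the reactant at its lowest located minimum, by 11.1 kcal/mol. For the second, in electronic energy in the gas phase, the change from B3LYP-D3(BJ)/def2-SVP to PBE0-D3(BJ)/def2-TZVP//B3LYP-D3(BJ)/def2-SVP raises the barrier, counted from the reactant at its lowest located minimum, by 14.0 kcal/mol. For the loss of sulfur dioxide from this ring, keeping the structures of the saddle point and of the minima on both sides as B3LYP-D3(BJ)/def2-SVP gave them, the barrier in electronic energy above the reactant at its lowest located minimum in the gas phase is 24.1 kcal/mol at B3LYP-D3(BJ)/def2-SVP, 35.2 kcal/mol at M06-2X/6-311+G(d,p) and 38.1 kcal/mol at PBE0-D3(BJ)/def2-TZVP.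

The remaining question concerns the two ends of the step. The step as drawn has a reaction energy in electronic energy between the separate, relaxed molecules of the two sides at B3LYP-D3(BJ)/def2-SVP in the gas phase that comes to 20.2 kcal/mol. With the first single-point level it has a reaction energy in electronic energy between the separate, relaxed molecules of the two sides at M06-2X/6-311+G(d,p)//B3LYP-D3(BJ)/def2-SVP in the gas phase that comes to 25.2 kcal/mol, and with the second it has a reaction energy in electronic energy between the separate, relaxed molecules of the two sides at PBE0-D3(BJ)/def2-TZVP//B3LYP-D3(BJ)/def2-SVP in the gas phase that comes to 35.1 kcal/mol.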